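As drawn, the step `[H]/[N:5]=[CH:6]\C.C=C[CH:7]([CH:1]=C)[NH2:9]>>C=[CH:1][CH:6](C)[NH2:5].[H]/[N:9]=[CH:7]/C=C` has a methyl group and a hydrogen on C6, one hydrogen on N5, and a hydrogen, the amino nitrogen N9 and two vinyl groups on C7, one of them attached through C1. The steps of its class are taken from two public data sets and computed anew: those in which the same pattern of bonds between the same elements forms, breaks and changes in order. One molecule, `[H]/[N:5]=[CH:6]\C`, is the imine of ethanal, with C6 doubly bound to N5. The other, `C=C[CH:7]([NH2:9])[CH:1]=C`, is a primary amine on a chain of five carbons: C7 is the central carbon of that chain, with a vinyl group on either side, and is allylic to both double bonds. N9 bears two hydrogens, one of which is called H9 here. C1 is the inner carbon of its vinyl group, and the outer carbon of that group is a methylene end. Neither molecule carries a formal charge. In the amine, C7-C1 breaks and H9-N9 breaks. Toward the imine, C6-C1 forms at carbon and N5-H9 forms at nitrogen. C7-N9 rises to a double bond, and C6-N5 drops to a single bond. A vinyl group thus passes from C7 to C6 and H9 passes from N9 to N5, in the same step. At the saddle point the reacting atoms form a ring of six atoms, in the sequence C6, C1, C7, N9, H9, N5. The products are `C=[CH:1][CH:6](C)[NH2:5]`, a new primary amine with a vinyl group on C6, and `[H]/[N:9]=[CH:7]/C=C`, a new imine in which C7 bears a hydrogen and the unlabelled vinyl group, with its double bond to N9. The geometries come from B3LYP-D3(BJ)/def2-SVP; the barriers, electronic energies in the gas phase, count from the separated molecules. This step's barrier is 58.1 kcal/mol at B3LYP/def2-SVP and 49.9 kcal/mol at B3LYP-D3(BJ)/def2-SVP: it moves by -8.2 kcal/mol. The class's own record, 88 steps computed alike: a median move of -7.2 kcal/mol, eight of ten from -8.4 kcal/mol to -5.7 kcal/mol: this step lies inside that span. Add the class's median to a barrier at B3LYP/def2-SVP: in eight of ten or more of these steps the sum lay within 1.5 kcal/mol of the barrier at B3LYP-D3(BJ)/def2-SVP; on a next step of the class allow for as much. This step's own sum, 50.9 kcal/mol, misses its barrier at B3LYP-D3(BJ)/def2-SVP by 1.0 kcal/mol: within the allowance; without the median added the miss is 8.2 kcal/mol; this step is itself among the 88 steps counted.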